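What could the forecaster see, and what was hidden? Visible were two drawn molecules, the product, the bonds that change, and the method that the barrier was to be quoted at. Hidden was every number of the calculation. The reaction is `C[N-:9][N+:1]#[C:3]C(F)(F)F.CC(=O)[C:2](C)=[CH2:5]>>CC(=O)[C@:2]1(C)[N:9](C)[N:1]=[C:3](C(F)(F)F)[CH2:5]1`, and partner A is `C[N-:9][N+:1]#[C:3]C(F)(F)F`, which bears N1, C3 and N9, and partner B is `[CH2:5]=[C:2](C)C(C)=O`, which bears C2 and C5.

What do the drawings alone say? In partner A, C3 carries the trifluoromethyl group and N9 carries a methyl group, with N1 between them. In partner B, C5 is a methylene end, while C2 carries a methyl group and the acetyl group. C3-C5 forms and N9-C2 forms, and the product holds a ring of five atoms, made of C2, N9, N1, C3 and C5.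

How did the reasoning toward the two distances go? The forecaster reasoned that the carbon end of partner A is its softer and more nucleophilic terminus. It reasoned that this end would reach for the open methylene carbon of partner B. The nitrogen end was expected to have the harder approach, because its target carbon carries two groups and was thought to be the less electrophilic end of the alkene. The carbon-carbon contact should therefore be the closer of the two at the saddle point, and the ring was expected to stay open on the nitrogen side.

How did it arrive at a barrier and at a position along the path? The forecaster thought that additions of this kind are fast and that partner A would need little bending. It reasoned that the trifluoromethyl group would bring the acceptor level of partner A into a good match with partner B. From a quick and strongly energy-releasing reaction it inferred that the saddle point should come early, with both new bonds still long.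

Where do the two contacts stand in the optimised saddle point? The reacting atoms form a ring of five atoms there, and the structure has a single imaginary frequency of 244i cm-1. On the carbon side the geometry shows C3-C5 measuring 2.32 Å at the transition state. The forecast of 2.18 Å for C3-C5 is 0.14 Å shorter than the calculated value and counts as a hit.

The nitrogen side comes next, with N9-C2 measuring 2.58 Å. For this distance, the forecast of 2.62 Å for N9-C2 is 0.04 Å longer than the calculated value and counts as a hit.

How far has the bonding come at that point? A word on the scale: the bond orders are of Wiberg's kind, in the IAO basis and the charges are IAO charges, at B3LYP-D3(BJ)/def2-SVP. By that scale C3-C5 has covered 23% of the way to its product bond order at the transition state, and N9-C2 has covered 13% of the way to its product bond order. In the mean, the two forming bonds have made 18% of their change in bond order on average. On the position of the saddle point, the blind forecast that the transition state would be early holds: the transition state is early.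

Does charge pass between the two molecules on the way? In the computed charges, partner A has given up 0.05 e of charge at the transition state, and partner B has taken up 0.05 e of charge at the transition state.

How high is the climb, and what lies beyond it? The convention comes before any energy: barriers are counted from the separated molecules; unless something else is named they are given in electronic energy, in the gas phase, at ωB97M-V/def2-TZVP//B3LYP-D3(BJ)/def2-SVP. Beyond the saddle point lies the product, with a reaction energy of -72.4 kcal/mol in electronic energy between the separate, relaxed molecules of the two sides at ωB97M-V/def2-TZVP//B3LYP-D3(BJ)/def2-SVP in the gas phase. Several methods were applied to the same structures: on the geometries optimised at B3LYP-D3(BJ)/def2-SVP, the saddle point's and those of the minima on both sides, the barrier in electronic energy above the separated molecules in the gas phase comes to -3.3 kcal/mol at B3LYP-D3(BJ)/def2-SVP, 5.4 kcal/mol at B3LYP/6-31G(d), 0.5 kcal/mol at B3LYP-D3(BJ)/def2-TZVP, -0.3 kcal/mol at ωB97X-D/def2-SVP and 2.2 kcal/mol at ωB97M-V/def2-TZVP. Against that figure, the blind forecast of 12.0 kcal/mol for the barrier in electronic energy above the separated molecules at ωB97M-V/def2-TZVP//B3LYP-D3(BJ)/def2-SVP in the gas phase lies 9.8 kcal/mol over the calculated value.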